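Question: which bonds change in `[N-:1]=[N+:8]=[O:2].CC(C)C[CH:5]=[CH2:9]>>CC(C)C[C@@H:5]1[N:1]=[N:8][O:2][CH2:9]1`, and what does the calculation give for the barrier of this step? The step drawn here, read from left to right, is a 1,3-dipolar cycloaddition of nitrous oxide to an alkene. At C5 of the alkene sit one hydrogen and an isobutyl group, attached through its methylene carbon. C9, the other alkene carbon, is a terminal methylene end with two hydrogens. In nitrous oxide, N8 is the central atom and carries the formal positive charge, with N1 at one end bearing the formal negative charge and O2 at the other end; N8 is drawn with a double bond to each. Two bonds form: O2-C9 joins the oxygen end to the methylene end, and N1-C5 joins the nitrogen end to the carbon bearing the isobutyl group. C9-C5 drops to a single bond, and O2-N8 drops to a single bond. The product is a neutral five-membered ring of C5, N1, N8, O2 and C9, with no formal charge on either nitrogen, and C5 is drawn as a stereocentre of one configuration. As its zero a barrier has the separated molecules; a solvent model enters by single points alone, on the geometries optimised in the gas phase; all barriers rest on electronic energies from B3LYP-D3(BJ)/def2-SVP. In a conductor-like polarizable continuum model of acetonitrile this step's barrier is 23.6 kcal/mol; in the SMD (solvation model based on density) continuum model of acetonitrile it is 22.0 kcal/mol, and the shift is -1.6 kcal/mol. In the class as counted, 284 steps, a median shift of -1.5 kcal/mol is found, and a span of -1.9 kcal/mol to -1.2 kcal/mol for eight of ten; this step is one of the counted; it lies within that span. Should a further step of the class come up, its barrier in the conductor-like model of acetonitrile less 1.5 kcal/mol stands for the one in the SMD model of acetonitrile; the margin on that is 0.4 kcal/mol (so far does the span reach from its median); that margin is on the change of model alone. Carried out on this step, the rule gives 23.6 kcal/mol less 1.5 kcal/mol, that is 22.1 kcal/mol; the calculation in the SMD model of acetonitrile gives 22.0 kcal/mol, a distance of 0.1 kcal/mol, inside the margin; the barrier in the conductor-like model of acetonitrile, left as it is, lies 1.6 kcal/mol from the value computed in the SMD model of acetonitrile.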